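Student: Which number is the barrier of this step, when the same saddle point can be quoted in several kinds of energy?

Tutor: Begin with the ring of atoms in which the bonds change, and read it from the labelled reaction: `CC(=O)/[CH:6]=[N+:5](/C)[O-:9].FC[C:7]#[CH:1]>>CC(=O)[C@H:6]1[N:5](C)[O:9][CH:1]=[C:7]1CF`. Five atoms make up that ring: C6, N5, O9, C1 and C7. On the left, N5 carries a formal positive charge and a methyl group, O9 carries a formal negative charge, and C6 carries a carbonyl group. In the alkyne, C7 bears the fluoromethyl group and C1 bears a hydrogen. Two bonds form, C6-C7 and O9-C1. C6-N5 drops to a single bond, and the triple bond C7-C1 appears in the product as a ring double bond.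

The step drawn here, read from left to right, is a 1,3-dipolar cycloaddition of a nitrone to an alkyne.

So two questions are open. How high does the saddle point stand above the two starting molecules? And where does that height go as each term joins the energy?

We need a starting convention: energies are given in electronic energy at ωB97M-V/def2-TZVP//B3LYP-D3(BJ)/def2-SVP in the gas phase and a barrier is counted from the separated molecules, unless something else is named. On that footing, this step has a barrier of 9.6 kcal/mol in electronic energy above the separated molecules at ωB97M-V/def2-TZVP//B3LYP-D3(BJ)/def2-SVP in the gas phase.

Zero-point energy is the vibrational energy that a molecule retains in its lowest vibrational state. With that term included, the step has a barrier of 10.6 kcal/mol in electronic energy with zero-point energy above the separated molecules at ωB97M-V/def2-TZVP//B3LYP-D3(BJ)/def2-SVP in the gas phase.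

Enthalpy is the next kind, and here the calculation places a barrier of 10.1 kcal/mol in enthalpy above the separated molecules at ωB97M-V/def2-TZVP//B3LYP-D3(BJ)/def2-SVP in the gas phase.

Free energy comes next, with a barrier of 23.4 kcal/mol in free energy (harmonic, 1 atm) above the separated molecules at ωB97M-V/def2-TZVP//B3LYP-D3(BJ)/def2-SVP in the gas phase. Read as a shift, the barrier, counted from the separated molecules, rises by 13.8 kcal/mol when free energy (harmonic, 1 atm) takes the place of electronic energy at B3LYP-D3(BJ)/def2-SVP in the gas phase.

Now take the treatment of the low modes, which brings a barrier of 23.8 kcal/mol in free energy (low modes after Grimme, 1 atm) above the separated molecules at ωB97M-V/def2-TZVP//B3LYP-D3(BJ)/def2-SVP in the gas phase.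

The standard state is the remaining setting. The harmonic treatment then shows a barrier of 21.6 kcal/mol in free energy (harmonic, 1 M) above the separated molecules at ωB97M-V/def2-TZVP//B3LYP-D3(BJ)/def2-SVP in the gas phase. The Grimme treatment shows a barrier of 21.9 kcal/mol in free energy (low modes after Grimme, 1 M) above the separated molecules at ωB97M-V/def2-TZVP//B3LYP-D3(BJ)/def2-SVP in the gas phase.

Finally, where does the step lead?

The step has a -39.9 kcal/mol reaction energy in electronic energy between the minima at the two ends of the path at B3LYP-D3(BJ)/def2-SVP in the gas phase.

The same step has a -44.9 kcal/mol reaction energy in electronic energy between the minima at the two ends of the path at ωB97M-V/def2-TZVP//B3LYP-D3(BJ)/def2-SVP in the gas phase.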